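`O=[S@@:1]1[CH2:8][C:3](c2ccccc2Cl)=[CH:4][CH2:2][O:9]1`

The bonds that have to be made and broken are six, C8-S1, C2-O9, C8-C3, C4-C2, O9-S1 and C3-C4, and the reaction that involves them is drawn as `O=[S@@:1]1[CH2:8][C:3](c2ccccc2Cl)=[CH:4][CH2:2][O:9]1>>O=[S:1]=[O:9].Clc1ccccc1[C:3](=[CH2:8])[CH:4]=[CH2:2]`. The left side is a single molecule, the sultine `O=[S@@]1CC(c2ccccc2Cl)=CCO1`; the right side has two, sulfur dioxide `O=S=O` and the diene `C=CC(=C)c1ccccc1Cl`. As drawn, from left to right, this step is a retro-hetero-Diels-Alder loss of sulfur dioxide from a sultine to a diene.

Reading the reactant atom by atom gives its ring: S1 is bonded to C8 and to O9, C8 to C3, C3 to C4, C4 to C2, and C2 to O9, which closes a ring of six atoms as drawn. These six ring bonds are the six named at the start. The one carbon-carbon double bond of the ring lies between C3 and C4. S1 also carries an oxygen outside the ring, drawn with a double bond, and S1 is drawn as a stereocentre. That oxygen bears no label, and its bond to S1 stays as drawn on both sides.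

Now the changes. C8-S1 breaks and C2-O9 breaks; these are the two bonds that are cut, and no new link appears between atoms that were unconnected. The ring thereby comes apart into two molecules. C8-C3 rises to a double bond, C4-C2 rises to a double bond, and O9-S1 rises to a double bond, while C3-C4 drops to a single bond. S1 leaves with O9 and the unlabelled oxygen as sulfur dioxide, and the four carbons C8, C3, C4 and C2 remain joined as a chain, the diene.

The groups at the reacting atoms are few. C3 bears a phenyl ring with a chlorine on the ring carbon next to the point of attachment. C4 carries one hydrogen. C8 and C2 are methylene groups: C8 stands between S1 and C3, and C2 stands between C4 and O9. In the diene they are the two methylene ends, and the chlorophenyl group sits on the inner carbon C3, next to the C8 end.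

A path was followed from the saddle point down to both ends. At that saddle point the reacting atoms form a ring of six atoms, in the shape called endo. How far have the two breaking bonds come there, and where does this step stand among its like?

At B3LYP-D3(BJ)/def2-SVP in the gas phase: electronic energies, counted from the minimum at the reactant end of the path; a bond's progress is the share made of its change in Wiberg bond order between the path's two ends. This step's barrier is 18.7 kcal/mol and its reaction energy +9.1 kcal/mol. At the saddle point C8-S1 measures 2.22 Å (bond order 0.44) and C2-O9 measures 2.00 Å (bond order 0.38). On the mean the two breaking bonds have come 57% of their way at the saddle point; the 85 steps of its class computed alike show a median of 55%, eight of ten between 52% and 57%: this step lies at the upper edge of that span, within a point of its end. Halved at the median of their reaction energies, +7.3 kcal/mol, these steps show a median of 54% at the saddle points of the less uphill half and of 57% in the other half: in this class the bonds have come less far at the saddle points of the less uphill steps; this step is of the more uphill half. Its class beside two others computed alike, in the order of their median reaction energies; each gives that median and the median of how far the bonds have come at the saddle points: 359 steps of the kind a 1,3-dipolar cycloaddition of an azimine to an alkyne: -50.3 kcal/mol, 30%; 450 steps of the kind a 1,3-dipolar cycloaddition of a sulfine (a thiocarbonyl oxide) to an alkene: -32.0 kcal/mol, 37%; this step's own class, 85 steps: +7.3 kcal/mol, 55%. On a next step of this step's class allow for 3 points to either side of the class's median: eight of ten or more of its steps lie within that; less far the less uphill that next step is. At the more reliable ωB97M-V/def2-TZVP the median reaction energy for the 1,3-dipolar cycloaddition of a sulfine to an alkene would be about -28 kcal/mol in place of -32.0 kcal/mol.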